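I start with the two molecules as drawn. The first is `Cl[C:2]#[N+:9][O-:5]`. It has three atoms in a row that matter: C2, N9, O5. C2 carries a chlorine. N9 has a formal positive charge, O5 a formal negative one. The second molecule is `COC(=O)[C:7]1=[CH:3]C(=O)C=CC1=O`. It is a six-membered ring with two ketone groups and two ring double bonds. I care about the double bond C7-C3. C7 carries the methyl ester group and sits next to one ketone carbon. C3 carries a hydrogen and sits next to the other ketone carbon.

Now the product, `COC(=O)[C@@:7]12C(=O)C=CC(=O)[C@@H:3]1[O:5][N:9]=[C:2]2Cl`. I go through it bond by bond. C2-C7 forms. O5-C3 forms. That makes two new bonds. C7-C3 drops to a single bond. The triple bond C2-N9 is drawn as a double bond in the product. Chlorine stays on C2, the ester stays on C7, the hydrogen stays on C3. The product holds a new five-membered ring fused to the old six-membered one.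

At the saddle point the reacting atoms form a ring of five atoms, and a carbonyl group conjugated with the reacting double bond C7-C3 lies s-cis to that bond. The geometries come from B3LYP-D3(BJ)/def2-SVP, saddle point and minima alike. The other levels are single points on those geometries.

What do I want to know? How high is the barrier at the geometry's own level? What does each of the other two levels do to that number?

I fix the convention before any energy: barriers are counted from the separated molecules; unless something else is named they are given in electronic energy, in the gas phase, at B3LYP-D3(BJ)/def2-SVP.

I take the shifts before the barriers, one single-point level at a time. In the calculation, going from B3LYP-D3(BJ)/def2-SVP to B3LYP/6-31G(d)//B3LYP-D3(BJ)/def2-SVP, in electronic energy in the gas phase, raises the barrier, counted from the separated molecules, by 8.6 kcal/mol. Then the other single point: here going from B3LYP-D3(BJ)/def2-SVP to PBE0-D3(BJ)/def2-SVP//B3LYP-D3(BJ)/def2-SVP, in electronic energy in the gas phase, moves the barrier, counted from the separated molecules, by 0.2 kcal/mol, which counts as about the same.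

Now the barriers themselves, level by level. The geometry's own level yields a barrier in electronic energy above the separated molecules at B3LYP-D3(BJ)/def2-SVP in the gas phase that comes to 0.1 kcal/mol. The second level in my order has a barrier in electronic energy above the separated molecules at B3LYP/6-31G(d)//B3LYP-D3(BJ)/def2-SVP in the gas phase that comes to 8.7 kcal/mol. The third shows a barrier in electronic energy above the separated molecules at PBE0-D3(BJ)/def2-SVP//B3LYP-D3(BJ)/def2-SVP in the gas phase that comes to 0.3 kcal/mol.

The reaction energies get their own turn, in that order again. For the geometry's own level I note a reaction energy of -43.3 kcal/mol in electronic energy between the separate, relaxed molecules of the two sides at B3LYP-D3(BJ)/def2-SVP in the gas phase. Next comes a reaction energy of -38.0 kcal/mol in electronic energy between the separate, relaxed molecules of the two sides at B3LYP/6-31G(d)//B3LYP-D3(BJ)/def2-SVP in the gas phase. The remaining single point returns a reaction energy of -50.0 kcal/mol in electronic energy between the separate, relaxed molecules of the two sides at PBE0-D3(BJ)/def2-SVP//B3LYP-D3(BJ)/def2-SVP in the gas phase.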